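In `CC[n:2]1[n:5][c:4](C)[o:6][c:1]1=O>>CC[N-:2][N+:5]#[C:4]C.O=[C:1]=[O:6]`, the bonds to be broken are C4-O6 and N2-C1, and no bond has to be made between atoms that start apart. The reactant is a neutral five-membered ring with two adjacent nitrogens and one oxygen among its atoms. The ring carbon C1 stands between N2 and O6 and carries an exocyclic carbonyl oxygen. The ring carbon C4 stands between O6 and N5, is double-bonded to N5 and carries a methyl group. N2 carries an ethyl group. The two breaks open the ring and split it into two molecules. One is carbon dioxide, built from C1, O6 and the carbonyl oxygen, and in it C1-O6 rises to a double bond. The other is an open chain in which C4-N5 is a triple bond, N5 bears a positive formal charge and N2 bears a negative one.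

We have computed 34 reactions of this reaction's class ourselves and counted them into a card (the numbers of one class's reactions, counted together); as drawn, each of them is a loss of carbon dioxide from a 1,3,4-oxadiazol-2(3H)-one to a nitrile imine; they all start from a 3-methyl-1,3,4-oxadiazol-2-one with a group at position 5, a 3-ethyl-1,3,4-oxadiazol-2-one with a carbon group at position 5, a 5-methyl or 5-phenyl-1,3,4-oxadiazol-2-one with a group on nitrogen 3, or a 5-methyl-3-phenyl-1,3,4-oxadiazol-2-one with a group in the meta position. Measured from the minimum at the reactant end of the path, every barrier here is an electronic energy at ωB97M-V/def2-TZVP//B3LYP-D3(BJ)/def2-SVP in the gas phase. The card's barriers have a median of 58.8 kcal/mol; eight of ten lie between 57.0 kcal/mol and 61.1 kcal/mol. On its own members, one left out at a time, the card's estimate errs by 1.6 kcal/mol on the mean and stays within two kcal/mol for 79% of them. Without this reaction in the count the card's median, its estimate, is 58.8 kcal/mol. This reaction's calculated barrier is 59.9 kcal/mol. Among the card's barriers this one lies inside the span that holds eight of ten. The estimate is 1.1 kcal/mol too low; this miss is smaller than the card's mean error, 1.6 kcal/mol. At the saddle point, for C4-O6 the card's middle eight tenths run from 2.30 Å to 2.52 Å, the card's estimate is 2.47 Å, the calculated length 2.48 Å; for N2-C1 the card's middle eight tenths run from 1.65 Å to 1.76 Å, the card's estimate is 1.67 Å, the calculated length 1.67 Å.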